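Take the drawn structures first, and tell me what you see on the reacting atoms. Here is the parent reaction: `[CH2:9]=[CH:1][CH:8]=[CH2:6].c1coc(C[CH:4]=[O:5])c1>>c1coc(C[C@H:4]2[CH2:9][CH:1]=[CH:8][CH2:6][O:5]2)c1`. The aldehyde `[O:5]=[CH:4]Cc1ccco1` brings C4 and O5, and on C4 sits a methylene group leading to a furan ring. The diene `[CH2:9]=[CH:1][CH:8]=[CH2:6]` brings its two ends, C9 and C6, and each of them carries only hydrogens. Two bonds form, C9-C4 and C6-O5, and the product is a six-membered ring that holds O5.

What changes in the second member? Just one group: the diene is now `[CH2:9]=[CH:1]/[CH:8]=[CH:6]/C`, with a methyl group in place of a hydrogen on C6. That methyl group stands directly on an atom that gains a bond, the carbon that will meet O5.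

What should such a group do? The forecaster reasoned that a methyl group on the diene would raise its electron density and should lower the barrier. It reasoned that C9-C4 would form well ahead of C6-O5. Positive charge would then gather at C6, where the methyl group should stabilise it. The forecaster judged that a methyl group near the oxygen would bring only a small penalty, since that bond should still be long at the transition state. The forecaster concluded that the methyl member would have the lower barrier, and it guessed a size for the gap as well.

Here the level is ωB97M-V/def2-TZVP//B3LYP-D3(BJ)/def2-SVP in the gas phase, energies are told in electronic energy and a barrier is measured from the separated molecules, save where something else is named. Each member's transition state is the exo one; the endo paths are not compared here. Turning to the two barriers, the blind forecast that the methyl member would have the lower barrier holds: the barrier in electronic energy above the separated molecules at ωB97M-V/def2-TZVP//B3LYP-D3(BJ)/def2-SVP in the gas phase for the hydrogen member, 24.7 kcal/mol, is higher than that for the methyl member, 22.3 kcal/mol. How far apart do they sit? The barrier in electronic energy above the separated molecules at ωB97M-V/def2-TZVP//B3LYP-D3(BJ)/def2-SVP in the gas phase of the methyl member lies 2.4 kcal/mol below that of the hydrogen member. On the size of that gap, the blind forecast of 1.5 kcal/mol for the gap by which the methyl member would lie below the other, both barriers taken in electronic energy above the separated molecules at ωB97M-V/def2-TZVP//B3LYP-D3(BJ)/def2-SVP in the gas phase, came out 0.9 kcal/mol too small, which counts as a hit.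

Now look inside each transition state. Charges are IAO charges and bond orders are Wiberg bond orders in the IAO basis, at B3LYP-D3(BJ)/def2-SVP. Where do you start? At the atom that carries the change, C6: the charge on C6 at the transition state of the hydrogen member, -0.12 e, is more negative than that at the transition state of the methyl member, 0.04 e. Its partner across the forming bond is O5, and there the calculation has -0.45 e on O5 at the transition state of the hydrogen member and -0.47 e on O5 at the transition state of the methyl member.

What of the two forming bonds and the other end of the diene? The two members are about the same in the mean share of their change in bond order that the two forming bonds have made, the charge on C9, the charge on C4 and the synchronicity, all at the transition state. And where on the path does each saddle point stand? Here the transition state is central in both members.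

Where does the step end? The reaction energy in electronic energy between the separate, relaxed molecules of the two sides at ωB97M-V/def2-TZVP//B3LYP-D3(BJ)/def2-SVP in the gas phase for the hydrogen member, -29.4 kcal/mol, and that for the methyl member, -29.6 kcal/mol, are about the same.

Finally, what do you see with the method that supplied the geometries? The barrier in electronic energy above the separated molecules at B3LYP-D3(BJ)/def2-SVP in the gas phase for the methyl member, 17.8 kcal/mol, is lower than that for the hydrogen member, 19.4 kcal/mol.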